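Two imines stand side by side here. `[CH2:8]=[N:6]C1CC1` carries a cyclopropyl group on N6, and `[CH2:8]=[N:6]c1cc(F)cc(F)c1` carries a 3,5-difluorophenyl group on N6. In both, C8 is a bare methylene end, and the partner is the same alcohol, `CCC[CH2:3][OH:1]`, with H3 on C3 and H1 on O1.

What happens to them? The cyclopropyl case is drawn as `CCC[CH2:3][OH:1].C1CC1[N:6]=[CH2:8]>>CCC[CH:3]=[O:1].C1CC1[NH:6][CH3:8]`, and the other case differs only in the group on N6. Two bonds form, H3-C8 and H1-N6, and two break, H3-C3 and O1-H1. The varied group therefore sits directly on an atom that gains a bond, one atom away from C8, which gains a bond as well.

What should this change do to the barrier? The forecaster reasoned that the fluorinated ring would pull electron density away from the imine. It reasoned that C8 would then be a better hydride acceptor and that charge on N6 would spread into the ring. The forecaster expected N6 to be less basic in that member. It expected the cyclopropyl group to leave C8 a poorer acceptor and N6 more basic. The forecaster judged the hydride part to weigh more than the proton part. It expected the 3,5-difluorophenyl member to have the lower barrier and guessed a size for the gap.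

Unless the sentence names something else, read every energy as electronic energy at ωB97M-V/def2-TZVP on geometries from B3LYP-D3(BJ)/def2-SVP in the gas phase and every barrier as measured from the separated molecules. The blind forecast that the 3,5-difluorophenyl member would have the lower barrier holds: the barrier in electronic energy above the separated molecules at ωB97M-V/def2-TZVP//B3LYP-D3(BJ)/def2-SVP in the gas phase for the cyclopropyl member, 29.6 kcal/mol, is higher than that for the 3,5-difluorophenyl member, 25.2 kcal/mol. On the size of the gap, the blind forecast of 4.0 kcal/mol for the gap by which the 3,5-difluorophenyl member would lie below the other, both barriers taken in electronic energy above the separated molecules at ωB97M-V/def2-TZVP//B3LYP-D3(BJ)/def2-SVP in the gas phase, came out 0.4 kcal/mol too small, which counts as a hit. Across the one change on N6, the barrier in electronic energy above the separated molecules at ωB97M-V/def2-TZVP//B3LYP-D3(BJ)/def2-SVP in the gas phase of the cyclopropyl member lies 4.4 kcal/mol above that of the 3,5-difluorophenyl member.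

What do the two transition states look like? The bond orders are of Wiberg's kind, in the IAO basis and the charges are IAO charges, at B3LYP-D3(BJ)/def2-SVP. The group stands on N6. The next bond to ask about is H1-N6. The share of its change in bond order that H1-N6 has made at the transition state of the 3,5-difluorophenyl member, 54%, is smaller than that at the transition state of the cyclopropyl member, 60%. At the other end of H1 stands O1-H1, and the share of its change in bond order that O1-H1 has made at the transition state of the 3,5-difluorophenyl member, 54%, is smaller than that at the transition state of the cyclopropyl member, 62%. Within each member, at the transition state of the 3,5-difluorophenyl member, O1-H1 and H1-N6 are about equally far along, and at the transition state of the cyclopropyl member, O1-H1 and H1-N6 are about equally far along.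

And the other transfer, that of H3 between C3 and C8? At the transition state of the 3,5-difluorophenyl member, H3-C3 and H3-C8 are about equally far along, and at the transition state of the cyclopropyl member, H3-C3 and H3-C8 are about equally far along.

How do the two transfers stand against each other in the cyclopropyl member? H1-N6 is further along than H3-C8 at the transition state of the cyclopropyl member, and at the transition state of the cyclopropyl member, H3-C8 is less advanced than O1-H1. Measured against the breaking bond, H1-N6 is further along than H3-C3 at the transition state of the cyclopropyl member, and O1-H1 is further along than H3-C3 at the transition state of the cyclopropyl member.

Among the remaining quantities, the two members are about the same in the share of its change in bond order that H3-C8 has made, the share of its change in bond order that H3-C3 has made, the charge on H3, the charge on C3, the charge on O1, the charge on H1, the charge on C8 and the charge on N6, all at the transition state. As for the place of the saddle point on the path, the transition state is central in both members.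

Where does the step end? The reaction energy in electronic energy between the separate, relaxed molecules of the two sides at ωB97M-V/def2-TZVP//B3LYP-D3(BJ)/def2-SVP in the gas phase for the 3,5-difluorophenyl member, -14.0 kcal/mol, is lower than that for the cyclopropyl member, -8.4 kcal/mol.

And at the level of the geometries? The barrier in electronic energy above the separated molecules at B3LYP-D3(BJ)/def2-SVP in the gas phase for the 3,5-difluorophenyl member, 14.2 kcal/mol, is lower than that for the cyclopropyl member, 19.2 kcal/mol.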